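Which bonds have to be made and broken in `[H]/N=C\[C:1](C)(/[CH:3]=N/[H])[CH2:2][O:9]C>>[H]/N=C\[C:1](C)=[CH2:2].[H]/N=[CH:3]/[O:9]C`? One bond forms, C3-O9, and two break, C3-C1 and O9-C2, while C1-C2 rises to a double bond. Read the left side with care. C1 carries four carbon neighbours: a methyl group, C2, C3 and a second imine carbon. C3 is the carbon of one imine group, and C2 is a methylene carbon bearing O9, whose other partner is a methyl group. So what happens to the methoxy group? It leaves C2 and ends up on C3, and C3 parts from C1. On the right you now have two molecules: an alkene that keeps the methyl group and the second imine carbon on C1, and a small molecule in which C3 carries O9 and the imine nitrogen. At the saddle point, the reacting atoms C1, C2, C3 and O9 form a ring of four atoms.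

The saddle point and the minima on both sides were optimised at B3LYP-D3(BJ)/def2-SVP. Every other level you meet here is a single point on those structures. Two questions are open for you. How high is the barrier at each level? And how far does each number differ from the one at the level of the optimisation?

The level is B3LYP-D3(BJ)/def2-SVP in the gas phase and the energies are given in electronic energy, unless something else is named; a barrier is counted from the minimum at the reactant end of the path. Where the optimisation itself stands, the step has a barrier of 65.6 kcal/mol in electronic energy above the minimum at the reactant end of the path at B3LYP-D3(BJ)/def2-SVP in the gas phase. The first single point gives a barrier of 66.7 kcal/mol in electronic energy above the minimum at the reactant end of the path at B3LYP/def2-SVP//B3LYP-D3(BJ)/def2-SVP in the gas phase. Now take the second single point, which brings a barrier of 68.9 kcal/mol in electronic energy above the minimum at the reactant end of the path at M06-2X/def2-TZVP//B3LYP-D3(BJ)/def2-SVP in the gas phase. The third one gives a barrier of 69.5 kcal/mol in electronic energy above the minimum at the reactant end of the path at ωB97M-V/def2-TZVP//B3LYP-D3(BJ)/def2-SVP in the gas phase.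

What about the two ends of the path? Here you start from a 3.7 kcal/mol reaction energy in electronic energy between the minima at the two ends of the path at B3LYP-D3(BJ)/def2-SVP in the gas phase. The first single point gives a 2.8 kcal/mol reaction energy in electronic energy between the minima at the two ends of the path at B3LYP/def2-SVP//B3LYP-D3(BJ)/def2-SVP in the gas phase. Next you have a 3.9 kcal/mol reaction energy in electronic energy between the minima at the two ends of the path at M06-2X/def2-TZVP//B3LYP-D3(BJ)/def2-SVP in the gas phase. The third single point brings a 4.5 kcal/mol reaction energy in electronic energy between the minima at the two ends of the path at ωB97M-V/def2-TZVP//B3LYP-D3(BJ)/def2-SVP in the gas phase.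

Back to the barrier, then, and to the second question, taking the levels in the same order as you did a moment ago. Going from B3LYP-D3(BJ)/def2-SVP to B3LYP/def2-SVP//B3LYP-D3(BJ)/def2-SVP, in electronic energy in the gas phase, raises the barrier, counted from the minimum at the reactant end of the path, by 1.1 kcal/mol. Then, for the second single point, going from B3LYP-D3(BJ)/def2-SVP to M06-2X/def2-TZVP//B3LYP-D3(BJ)/def2-SVP, in electronic energy in the gas phase, raises the barrier, counted from the minimum at the reactant end of the path, by 3.4 kcal/mol. Finally, for the third, going from B3LYP-D3(BJ)/def2-SVP to ωB97M-V/def2-TZVP//B3LYP-D3(BJ)/def2-SVP, in electronic energy in the gas phase, raises the barrier, counted from the minimum at the reactant end of the path, by 3.9 kcal/mol.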